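Let us begin with what the forecaster could see and what it could not. It had the structures in front of it, the bonds that change, the level and the medium; it had no number from the calculation, and we keep that in mind as we go. We put on the board what it had: `[CH2:9]=[S+:2][O-:8].C[C:7](C)=[CH:6]C(F)(F)F>>C[C:7]1(C)[CH2:9][S:2][O:8][C@@H:6]1C(F)(F)F`. The step drawn here, read from left to right, is a 1,3-dipolar cycloaddition of a sulfine (a thiocarbonyl oxide) to an alkene. Partner A is `[CH2:9]=[S+:2][O-:8]`, which bears S2, O8 and C9, and partner B is `C[C:7](C)=[CH:6]C(F)(F)F`, which bears C6 and C7.

Let us read the drawing together, slowly. C7 carries two methyl groups, and C6 carries the trifluoromethyl group and one hydrogen. In partner A, C9, S2 and O8 form a chain, with C9 and O8 at its two ends. Two bonds form, C9-C7 and O8-C6, and the product is a five-membered ring of C7, C9, S2, O8 and C6. C9-S2 drops to a single bond. C7-C6 drops to a single bond too. The transition state we are after is the exo one, with the reacting atoms in a ring of five.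

Now we follow the forecaster's thinking, from the lengths to the barrier. The forecaster reasoned that C9 would be the more nucleophilic end of the dipole (probably a mistake, since in a sulfine that end is usually taken to be the oxygen) and would reach toward C7. On the same premise it reasoned that the oxygen of a sulfine would be a weak nucleophile, and that its bond to C6 would tend to trail. The forecaster expected C9-C7 to be the shorter bond at the transition state; it expected O8-C6 to be noticeably longer. The forecaster argued that a polarity mismatch between the dipole and an alkene pushed by methyl groups and pulled by fluorine would keep the barrier from being low. It reasoned that a small dipole and an alkene with three substituents should work the other way, but it was mistaken about the substituents, whose crowding tends to raise such a barrier. It guessed one figure for the free energy barrier above the complex of the two partners. The forecaster judged that those forming distances would put the transition state in the central region between reactants and product.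

Now we turn to the calculation, and we take the saddle point before anything else. The optimised structure has a single imaginary frequency of 440i cm-1. Along the path the bonds change in one stage. Our eye goes to the carbon end of the ring, where the geometry has C9-C7 at 2.17 Å at the transition state. The forecast of 2.22 Å for C9-C7 came out 0.05 Å too long, which counts as a hit. Across the ring, the computed structure has O8-C6 at 2.20 Å. The forecast of 2.40 Å for O8-C6 came out 0.20 Å too long. For scale we look along the path to the ring itself, which has C9-C7 at 1.55 Å at the product end of the path and O8-C6 at 1.41 Å. Let us stay with the motion over the saddle for a moment. C9-C7 makes up 70% of the stretching of the two forming bonds in the imaginary mode, and O8-C6 makes up 30% of the stretching of the two forming bonds in the imaginary mode.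

Lengths alone are one measure, and we want a second one beside them. By bond order is meant the Wiberg bond order in the IAO basis, by charge the IAO charge, at B3LYP-D3(BJ)/def2-SVP. The two new bonds show a bond order of 0.40 for C9-C7 at the transition state and a bond order of 0.32 for O8-C6. The bonds that the partners bring along stand at a bond order of 1.33 for C9-S2, a bond order of 1.45 for C7-C6 and a bond order of 1.16 for S2-O8. How far has each new bond come? C9-C7 stands at 41% of its change in bond order, and O8-C6 stands at 32% of its change in bond order. The two forming bonds have made 36% of their change in bond order on average. Where on the path does that leave the saddle point? The blind forecast that the transition state would be central does not hold: the transition state is early.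

Two questions about the electrons remain before we come to energies. What do the frontier orbitals of the partners look like? The gap from the HOMO of partner B to the LUMO of partner A at B3LYP-D3(BJ)/def2-SVP, 5.2 eV, is smaller than the gap from the HOMO of partner A to the LUMO of partner B at B3LYP-D3(BJ)/def2-SVP, 6.7 eV. And what charge has crossed from one partner to the other? Partner B has given up 0.07 e of charge at the transition state, and partner A has taken up 0.07 e of charge at the transition state.

That leaves the energies, which we have kept off the board until the geometry stood there. Barriers are counted from the complex of the two partners; unless something else is named they are given in free energy (low modes after Grimme, 1 M), in the gas phase, at ωB97M-V/def2-TZVP//B3LYP-D3(BJ)/def2-SVP. Across the step as a whole, the calculation has a -21.6 kcal/mol reaction energy in free energy (low modes after Grimme, 1 M) between the minima at the two ends of the path at ωB97M-V/def2-TZVP//B3LYP-D3(BJ)/def2-SVP in the gas phase. Now the climb itself. With the saddle point and the minima on both sides kept as optimised at B3LYP-D3(BJ)/def2-SVP, the barrier in free energy (low modes after Grimme, 1 M) above the complex of the two partners in the gas phase comes to 23.4 kcal/mol at B3LYP-D3(BJ)/def2-SVP, 25.5 kcal/mol at M06-2X/6-311+G(d,p), 30.9 kcal/mol at M06-2X/def2-TZVP, 22.3 kcal/mol at PBE0-D3(BJ)/def2-SVP and 31.7 kcal/mol at ωB97M-V/def2-TZVP. The blind forecast of 20.5 kcal/mol for the barrier in free energy (low modes after Grimme, 1 M) above the complex of the two partners at ωB97M-V/def2-TZVP//B3LYP-D3(BJ)/def2-SVP in the gas phase came out 11.2 kcal/mol too low.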